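In the reaction `CS[C:6]([O:7][CH2:4][CH:2]=[CH2:1])=[S:5]>>CS[C:6](=[O:7])[S:5][CH2:1][CH:2]=[CH2:4]`, an allyl group sits on O7 and a methylthio group sits on C6; the allyl group has methylene ends at C4 and C1, with one hydrogen on C2 between them.

As drawn, from left to right, this step is a [3,3] rearrangement of an O-allylic thiono compound to the S-allylic thiolo compound, drawn as one step.

The reactant is a thiocarbonyl compound: C6 holds a double bond to S5 and single bonds to O7 and to the sulfur of the methylthio group, C4 is bonded to O7, and C1 stands at the end of a double bond to C2. The product is a carbonyl compound that carries the allyl group on S5 through C1 and has C4 as its terminal alkene carbon. On the product side S5-C1 is the new bond, and O7-C4 is gone. C6-O7 rises to a double bond and S5-C6 drops to a single bond. In the allyl chain, C2-C1 drops to a single bond and C4-C2 rises to a double bond.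

Both levels are run on one set of geometries, from B3LYP-D3(BJ)/def2-SVP; the energies are electronic, in the gas phase; each reaction energy is taken between the reactant and the product, each at its lowest located minimum. This step's reaction energy is -13.0 kcal/mol at B3LYP-D3(BJ)/def2-SVP and -15.1 kcal/mol at B3LYP-D3(BJ)/def2-TZVP; that is a shift of -2.1 kcal/mol. Within the class, over 367 counted steps, the median shift is -2.3 kcal/mol, with eight of ten between -2.7 kcal/mol and -1.8 kcal/mol; this step is among those counted and lies inside that span. For a further step in this class, the estimate of the reaction energy at B3LYP-D3(BJ)/def2-TZVP is the value at B3LYP-D3(BJ)/def2-SVP less 2.3 kcal/mol, usually to within 0.5 kcal/mol, as far as that span reaches from the median; what the margin covers is the shift's spread among the counted steps, not the error of either level. Applied to this step, the rule turns -13.0 kcal/mol into -15.3 kcal/mol (less 2.3 kcal/mol); at B3LYP-D3(BJ)/def2-TZVP the calculation gives -15.1 kcal/mol, 0.2 kcal/mol away, inside the margin; taken over unchanged, the value at B3LYP-D3(BJ)/def2-SVP would lie 2.1 kcal/mol from the one at B3LYP-D3(BJ)/def2-TZVP.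

How often such an estimate holds was counted on some computed cases of the class; for further cases it may hold less often.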